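`Cc1cc(-c2ccc(C#N)cc2)c[n:3][c:6]1[N:9]=[N+:8]=[N-:1]`

Notes to self, structures before numbers. The six-membered ring holds one nitrogen, N3, and the azide group hangs on its neighbour C6 through N9. On its other side C6 touches the ring carbon that bears the methyl group. The other neighbour of N3 is an unsubstituted ring carbon, and the carbon beyond that one carries the para-cyanophenyl group.

The step as drawn: `Cc1cc(-c2ccc(C#N)cc2)c[n:3][c:6]1[N:9]=[N+:8]=[N-:1]>>Cc1cc(-c2ccc(C#N)cc2)c[n:3]2[c:6]1[n:9][n:8][n:1]2`.

The step drawn here, read from left to right, is an azide-tetrazole ring closure.

One bond forms, N3-N1, joining the ring nitrogen to the terminal azide nitrogen. The product carries a new five-membered ring, fused to the old one.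

The saddle point and the minima on both sides were optimised at B3LYP-D3(BJ)/def2-SVP, and every other level in these notes is a single point on those geometries. Open questions: how high is the barrier at each level, how large is each shift against the geometry's own level, and which sign does the reaction energy carry at each?

Convention for what comes next: unless something else is named, barriers are counted from the reactant at its lowest located minimum and given in electronic energy, in the gas phase, at B3LYP-D3(BJ)/def2-SVP.

The geometry's own level gives a barrier that comes to 20.3 kcal/mol in electronic energy above the reactant at its lowest located minimum at B3LYP-D3(BJ)/def2-SVP in the gas phase. The same level has a reaction energy of 1.5 kcal/mol in electronic energy between the reactant and the product, each at its lowest located minimum at B3LYP-D3(BJ)/def2-SVP in the gas phase.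

Now one functional name after another. The first single point returns a barrier that comes to 18.2 kcal/mol in electronic energy above the reactant at its lowest located minimum at B3LYP/6-31G(d)//B3LYP-D3(BJ)/def2-SVP in the gas phase. Its counterpart for the overall step is a reaction energy of -1.4 kcal/mol in electronic energy between the reactant and the product, each at its lowest located minimum at B3LYP/6-31G(d)//B3LYP-D3(BJ)/def2-SVP in the gas phase. Going from B3LYP-D3(BJ)/def2-SVP to B3LYP/6-31G(d)//B3LYP-D3(BJ)/def2-SVP, in electronic energy in the gas phase, lowers the barrier, counted from the reactant at its lowest located minimum, by 2.1 kcal/mol.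

The second single point returns a barrier that comes to 19.7 kcal/mol in electronic energy above the reactant at its lowest located minimum at PBE0-D3(BJ)/def2-TZVP//B3LYP-D3(BJ)/def2-SVP in the gas phase. Beside it stands a reaction energy of -4.3 kcal/mol in electronic energy between the reactant and the product, each at its lowest located minimum at PBE0-D3(BJ)/def2-TZVP//B3LYP-D3(BJ)/def2-SVP in the gas phase. Going from B3LYP-D3(BJ)/def2-SVP to PBE0-D3(BJ)/def2-TZVP//B3LYP-D3(BJ)/def2-SVP, in electronic energy in the gas phase, moves the barrier, counted from the reactant at its lowest located minimum, by 0.6 kcal/mol: the two values count as about the same.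

The third brings a barrier that comes to 23.4 kcal/mol in electronic energy above the reactant at its lowest located minimum at M06-2X/def2-TZVP//B3LYP-D3(BJ)/def2-SVP in the gas phase. For the overall step there is a reaction energy of -2.1 kcal/mol in electronic energy between the reactant and the product, each at its lowest located minimum at M06-2X/def2-TZVP//B3LYP-D3(BJ)/def2-SVP in the gas phase. Going from B3LYP-D3(BJ)/def2-SVP to M06-2X/def2-TZVP//B3LYP-D3(BJ)/def2-SVP, in electronic energy in the gas phase, raises the barrier, counted from the reactant at its lowest located minimum, by 3.1 kcal/mol.

The final pair of levels carries one functional name on two basis sets. The split-valence member has a barrier that comes to 21.6 kcal/mol in electronic energy above the reactant at its lowest located minimum at ωB97X-D/def2-SVP//B3LYP-D3(BJ)/def2-SVP in the gas phase. Its overall step comes out as a reaction energy of -3.0 kcal/mol in electronic energy between the reactant and the product, each at its lowest located minimum at ωB97X-D/def2-SVP//B3LYP-D3(BJ)/def2-SVP in the gas phase. Going from B3LYP-D3(BJ)/def2-SVP to ωB97X-D/def2-SVP//B3LYP-D3(BJ)/def2-SVP, in electronic energy in the gas phase, raises the barrier, counted from the reactant at its lowest located minimum, by 1.3 kcal/mol.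

The triple-zeta member has a barrier that comes to 21.5 kcal/mol in electronic energy above the reactant at its lowest located minimum at ωB97X-D/def2-TZVP//B3LYP-D3(BJ)/def2-SVP in the gas phase. Its overall step comes out as a reaction energy of -3.4 kcal/mol in electronic energy between the reactant and the product, each at its lowest located minimum at ωB97X-D/def2-TZVP//B3LYP-D3(BJ)/def2-SVP in the gas phase. Going from B3LYP-D3(BJ)/def2-SVP to ωB97X-D/def2-TZVP//B3LYP-D3(BJ)/def2-SVP, in electronic energy in the gas phase, raises the barrier, counted from the reactant at its lowest located minimum, by 1.2 kcal/mol.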